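The bonds at issue in `O=C(C(F)(F)F)[C:8]1=[CH:6][CH:7]=[CH:10][CH2:4][S:5](=O)(=O)[CH2:9]1>>O=C(C(F)(F)F)[C:8](/[CH:6]=[CH:7]\[CH:10]=[CH2:4])=[CH2:9].O=[S:5]=O` are C4-S5 and C9-S5, the two that have to break; the other changes drawn lie in the order of carbon-carbon bonds. As drawn, from left to right, this step is a cheletropic loss of sulfur dioxide from a 2,7-dihydrothiepine 1,1-dioxide to a hexa-1,3,5-triene whose middle double bond is cis along the chain.

The reactant, `O=C([C:8]1=[CH:6][CH:7]=[CH:10][CH2:4][S:5](=O)(=O)[CH2:9]1)C(F)(F)F`, is a seven-membered ring of six carbons and one sulfur. S5 carries two oxygens, each drawn with a double bond, and its two ring neighbours are the methylene carbons C4 and C9. From C4 the ring runs through the three CH positions C10, C7 and C6 to C8, which closes back onto C9. Two carbon-carbon double bonds stand in the ring, C6-C8 and C10-C7, and the single bond C7-C6 links them. C8 has no hydrogen: its substituent is a trifluoroacetyl group, a ketone carbonyl whose carbon is bonded to C8 and to a trifluoromethyl group.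

Once C4-S5 and C9-S5 are broken, S5 keeps its two oxygens and departs as sulfur dioxide, `O=S=O`. The seven-membered ring is gone. C4-C10, C7-C6 and C8-C9 each rise to a double bond, while C10-C7 and C6-C8 each drop to a single bond. C4 and C9 are now methylene ends, each with two hydrogens and one double bond to carbon, at the two termini of the open chain `C=C/C=C\C(=C)C(=O)C(F)(F)F`.

Geometries from B3LYP-D3(BJ)/def2-SVP; on them electronic energies in the gas phase, barriers from the reactant at its lowest located minimum. This step's barrier reads 22.1 kcal/mol at B3LYP-D3(BJ)/def2-SVP and 27.2 kcal/mol at B3LYP-D3(BJ)/def2-TZVP, a move by +5.1 kcal/mol. In its class 137 steps are computed alike, median move +4.9 kcal/mol; eight of ten are found in the span from +4.3 kcal/mol to +5.3 kcal/mol: this step lies inside that span. The B3LYP-D3(BJ)/def2-TZVP barrier of a next step computed alike is estimated from its B3LYP-D3(BJ)/def2-SVP barrier by adding the class's median, and 0.6 kcal/mol is the allowance: of the steps counted, eight of ten or more bear that out. With no median added, this step's two barriers, 22.1 kcal/mol and 27.2 kcal/mol, are 5.1 kcal/mol apart; the sum with the median is 27.0 kcal/mol, 0.2 kcal/mol the distance left: within the allowance. This step is itself among the 137 steps counted. This step's barrier is better taken from ωB97M-V/def2-TZVP, which on the same geometries gives 38.1 kcal/mol.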